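Which groups sit on or next to the reacting atoms? Read them off the reaction as drawn: `FC(F)[C:2]([CH:9]=[C:4]=[O:6])=[O:5].C1C[C:8](=[O:1])C1>>FC(F)[C:2]1=[CH:9][C:4](=[O:6])[O:1][C:8]2(CCC2)[O:5]1`. The step drawn here, read from left to right, is a [4+2] cycloaddition of an alpha-oxoketene with a carbonyl compound to a 1,3-dioxin-4-one.

On the left you have two molecules. The alpha-oxoketene `[O:6]=[C:4]=[CH:9][C:2](=[O:5])C(F)F` carries a difluoromethyl group on C2, its ketone carbon. Where are its reacting atoms? They form a chain: O5 is double-bonded to C2, C2 is singly bonded to C9, a carbon bearing one hydrogen, and C9 is double-bonded to the ketene carbon C4, which also holds O6 by a double bond. The other molecule, `[O:1]=[C:8]1CCC1`, is cyclobutanone, a ketone in a four-membered ring. Its carbonyl group is C8 double-bonded to O1, and you find no hydrogen on C8.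

What is new on the right? Two bonds form: O5-C8, from the ketone oxygen of the oxoketene to the carbonyl carbon of cyclobutanone, and C4-O1, from the ketene carbon to the carbonyl oxygen. Does any bond break outright? None does; the double bonds shift instead. C8-O1 drops to a single bond, as do O5-C2 and C9-C4, and C2-C9 rises to a double bond. The product `O=C1C=C(C(F)F)OC2(CCC2)O1` is a single molecule, in which a six-membered ring shares one carbon with a four-membered ring.

The class is one in which two molecules become one; a single level serves throughout, B3LYP-D3(BJ)/def2-SVP in the gas phase, for geometries and harmonic frequencies too; for both reaction energies the reactant side's energy is taken off the product side's: a difference between the separate, relaxed molecules of the two sides. This step has an electronic reaction energy of -29.4 kcal/mol; with zero-point energy it stands at -24.2 kcal/mol: a correction of +5.2 kcal/mol. Every vibration keeps some energy even at absolute zero, its zero-point energy; two molecules end as one, so free motion has turned into further vibrations, and the product side holds more zero-point energy. Across all classes, over 22,029 computed steps in which two molecules become one (none larger than 28 non-hydrogen atoms), +4.5 kcal/mol is the median correction, and from +3.4 kcal/mol to +5.6 kcal/mol lie four in five; where no class is known, add 4.5 kcal/mol to the electronic reaction energy and keep a margin of 1.1 kcal/mol. That count is mostly of cycloadditions, though, and a whole class of any kind can lie outside its margin. Among 473 counted steps of this class the median correction is +5.1 kcal/mol; +4.4 kcal/mol to +6.4 kcal/mol holds four in five; this step's own correction lies inside that range. The class's rule gives a further step's reaction energy with zero-point energy as its electronic reaction energy plus 5.1 kcal/mol, give or take 1.3 kcal/mol (how far that range reaches from its median); both margins are on the correction between the two kinds of energy, neither on the level's own error. For this step the count of molecules alone leads to -24.9 kcal/mol, the calculation to -24.2 kcal/mol: a gap of 0.7 kcal/mol, inside the count's margin of 1.1 kcal/mol. Worked with the class's median, -29.4 kcal/mol plus 5.1 kcal/mol comes to -24.3 kcal/mol, 0.1 kcal/mol from the computed -24.2 kcal/mol, inside the class's margin of 1.3 kcal/mol; here the class's rule comes nearer.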